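In the reaction `CC(C)[N-:9]/[N+:3](C)=[N:6]/C.C[C:8]#[CH:4]>>CC(C)[N:9]1[N:3](C)[N:6](C)[C:8](C)=[CH:4]1`, the chain of three nitrogens carries an isopropyl group on N9, a methyl group on the central N3 and a methyl group on N6, while the alkyne has a methyl group on C8 and a hydrogen on C4. As drawn, N9 bears the formal negative charge and N3 the formal positive charge. As drawn, from left to right, this step is a 1,3-dipolar cycloaddition of an azimine to an alkyne.

Two bonds form, N6-C8 and N9-C4: the methyl-bearing C8 is joined to N6, and the hydrogen-bearing C4 is joined to the isopropyl-bearing N9. N6-N3 drops to a single bond, and C8-C4 drops to a double bond. The drawn product is a five-membered ring of N9, N3, N6, C8 and C4, with no formal charges left. The saddle point, where the reacting atoms form a ring of five atoms, and the minima on both sides were optimised at B3LYP-D3(BJ)/def2-SVP, and every other level below is a single point on those structures. How high is the barrier at each of these levels? What reaction energy belongs to each? By how much does each barrier differ from the one at the level of the optimisation?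

Unless something else is named, an energy here is an electronic energy at B3LYP-D3(BJ)/def2-SVP in the gas phase and a barrier is counted from the separated molecules. For this step the calculation arrives at a barrier of 14.5 kcal/mol in electronic energy above the separated molecules at B3LYP-D3(BJ)/def2-SVP in the gas phase. Holding the functional of the optimisation and changing the basis set yields a barrier of 18.7 kcal/mol in electronic energy above the separated molecules at B3LYP-D3(BJ)/def2-TZVP//B3LYP-D3(BJ)/def2-SVP in the gas phase. A second functional on that basis set returns a barrier of 19.1 kcal/mol in electronic energy above the separated molecules at M06-2X/def2-TZVP//B3LYP-D3(BJ)/def2-SVP in the gas phase. A third on the same basis set comes to a barrier of 18.6 kcal/mol in electronic energy above the separated molecules at ωB97M-V/def2-TZVP//B3LYP-D3(BJ)/def2-SVP in the gas phase. A fourth gives a barrier of 21.2 kcal/mol in electronic energy above the separated molecules at ωB97X-D/def2-TZVP//B3LYP-D3(BJ)/def2-SVP in the gas phase.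

Now the reaction energies, in the same order. The series opens with a reaction energy of -54.7 kcal/mol in electronic energy between the separate, relaxed molecules of the two sides at B3LYP-D3(BJ)/def2-SVP in the gas phase. The single point with the changed basis set yields a reaction energy of -46.4 kcal/mol in electronic energy between the separate, relaxed molecules of the two sides at B3LYP-D3(BJ)/def2-TZVP//B3LYP-D3(BJ)/def2-SVP in the gas phase. The second functional returns a reaction energy of -52.2 kcal/mol in electronic energy between the separate, relaxed molecules of the two sides at M06-2X/def2-TZVP//B3LYP-D3(BJ)/def2-SVP in the gas phase. The third comes to a reaction energy of -54.3 kcal/mol in electronic energy between the separate, relaxed molecules of the two sides at ωB97M-V/def2-TZVP//B3LYP-D3(BJ)/def2-SVP in the gas phase. The fourth gives a reaction energy of -53.5 kcal/mol in electronic energy between the separate, relaxed molecules of the two sides at ωB97X-D/def2-TZVP//B3LYP-D3(BJ)/def2-SVP in the gas phase.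

What remains is the size of each difference from the level of the optimisation. Turning to the basis set, set against B3LYP-D3(BJ)/def2-SVP, B3LYP-D3(BJ)/def2-TZVP//B3LYP-D3(BJ)/def2-SVP raises the barrier, counted from the separated molecules, by 4.2 kcal/mol; both barriers are in electronic energy in the gas phase. For the second functional, set against B3LYP-D3(BJ)/def2-SVP, M06-2X/def2-TZVP//B3LYP-D3(BJ)/def2-SVP raises the barrier, counted from the separated molecules, by 4.6 kcal/mol; both barriers are in electronic energy in the gas phase. For the third, set against B3LYP-D3(BJ)/def2-SVP, ωB97M-V/def2-TZVP//B3LYP-D3(BJ)/def2-SVP raises the barrier, counted from the separated molecules, by 4.1 kcal/mol; both barriers are in electronic energy in the gas phase. For the fourth, set against B3LYP-D3(BJ)/def2-SVP, ωB97X-D/def2-TZVP//B3LYP-D3(BJ)/def2-SVP raises the barrier, counted from the separated molecules, by 6.7 kcal/mol; both barriers are in electronic energy in the gas phase.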